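The bonds to follow carry their labels in `C/[CH:9]=[CH:8]/[CH-:3][N+:1]#[C:5]c1ccc(Br)cc1>>C[C@@H:9]1[CH:8]=[CH:3][N:1]=[C:5]1c1ccc(Br)cc1`. C5-C9 is the one new bond, and it closes a ring. C3-C8 rises to a double bond and C8-C9 drops to a single bond, so the double bond of the vinyl group moves one position along the chain; N1-C5 drops from a triple to a double bond. No bond breaks in the drawing. The left side carries formal charges on C3 and N1; the methyl group stands on C9 and the bromophenyl group on C5. The drawn product is neutral, and its new ring has five members, one of them nitrogen. The step drawn here, read from left to right, is a 1,5-electrocyclisation of a C-vinyl nitrile ylide.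

How high is the barrier of this closure? And is that height one number, or does it move with the kind of energy and the level of theory used to state it?

Unless the sentence names something else, read every energy as electronic energy at ωB97M-V/def2-TZVP on geometries from B3LYP-D3(BJ)/def2-SVP in the gas phase and every barrier as measured from the reactant at its lowest located minimum. The closure of the ring has to pass a 9.3 kcal/mol barrier above the reactant at its lowest located minimum, in electronic energy at ωB97M-V/def2-TZVP//B3LYP-D3(BJ)/def2-SVP in the gas phase. The same saddle point and the same reactant can now be compared in other kinds of energy, one term at a time.

Zero-point energy comes in next, and the step then faces a 9.1 kcal/mol barrier above the reactant at its lowest located minimum, in electronic energy with zero-point energy at ωB97M-V/def2-TZVP//B3LYP-D3(BJ)/def2-SVP in the gas phase. On the geometry's own level, the barrier, counted from the reactant at its lowest located minimum, moves by 0.2 kcal/mol when electronic energy with zero-point energy takes the place of electronic energy at B3LYP-D3(BJ)/def2-SVP in the gas phase: the two values count as about the same. The enthalpy of activation is the difference in enthalpy between the saddle point and the reactant, with zero-point energy, thermal energy and the pressure-volume term included. For this step the calculation arrives at an 8.4 kcal/mol barrier above the reactant at its lowest located minimum, in enthalpy at ωB97M-V/def2-TZVP//B3LYP-D3(BJ)/def2-SVP in the gas phase. At the geometry's level once more, the barrier, counted from the reactant at its lowest located minimum, moves by 0.9 kcal/mol when enthalpy takes the place of electronic energy at B3LYP-D3(BJ)/def2-SVP in the gas phase: the two values count as about the same.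

Free energy is the next kind, and the step shows a 10.5 kcal/mol barrier above the reactant at its lowest located minimum, in free energy (harmonic, 1 atm) at ωB97M-V/def2-TZVP//B3LYP-D3(BJ)/def2-SVP in the gas phase. The geometry's own level offers the same comparison, and there the barrier, counted from the reactant at its lowest located minimum, rises by 1.2 kcal/mol when free energy (harmonic, 1 atm) takes the place of electronic energy at B3LYP-D3(BJ)/def2-SVP in the gas phase. Two settings remain within free energy: the treatment of low modes and the standard state. With the low modes treated separately, the calculation has a 10.1 kcal/mol barrier above the reactant at its lowest located minimum, in free energy (low modes after Grimme, 1 atm) at ωB97M-V/def2-TZVP//B3LYP-D3(BJ)/def2-SVP in the gas phase. Changing the standard state of the harmonic treatment then yields a 10.5 kcal/mol barrier above the reactant at its lowest located minimum, in free energy (harmonic, 1 M) at ωB97M-V/def2-TZVP//B3LYP-D3(BJ)/def2-SVP in the gas phase. The same change, applied with the low-mode treatment, yields a 10.1 kcal/mol barrier above the reactant at its lowest located minimum, in free energy (low modes after Grimme, 1 M) at ωB97M-V/def2-TZVP//B3LYP-D3(BJ)/def2-SVP in the gas phase.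

Now the geometries stay as they are, and the level of theory alone is varied. One set of structures, the saddle point and the minima on both sides as optimised at B3LYP-D3(BJ)/def2-SVP, gives a barrier in electronic energy above the reactant at its lowest located minimum in the gas phase of 12.0 kcal/mol at B3LYP-D3(BJ)/def2-SVP, 11.9 kcal/mol at M06-2X/6-31G(d), 11.3 kcal/mol at PBE0-D3(BJ)/def2-SVP, 11.6 kcal/mol at ωB97X-D/def2-SVP and 9.3 kcal/mol at ωB97M-V/def2-TZVP. Each of these can be set against the geometry's own level. For the first pair, from B3LYP-D3(BJ)/def2-SVP to M06-2X/6-31G(d)//B3LYP-D3(BJ)/def2-SVP the barrier, counted from the reactant at its lowest located minimum, moves by 0.1 kcal/mol: the two values count as about the same; both barriers are in electronic energy in the gas phase. Measured the same way, from B3LYP-D3(BJ)/def2-SVP to PBE0-D3(BJ)/def2-SVP//B3LYP-D3(BJ)/def2-SVP the barrier, counted from the reactant at its lowest located minimum, moves by 0.7 kcal/mol: the two values count as about the same; both barriers are in electronic energy in the gas phase. The third comparison runs likewise: from B3LYP-D3(BJ)/def2-SVP to ωB97X-D/def2-SVP//B3LYP-D3(BJ)/def2-SVP the barrier, counted from the reactant at its lowest located minimum, moves by 0.4 kcal/mol: the two values count as about the same; both barriers are in electronic energy in the gas phase.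

Where does the step lead? The step shows a reaction energy that comes to -40.1 kcal/mol between the minima at the two ends of the path, in electronic energy at B3LYP-D3(BJ)/def2-SVP in the gas phase. The ring closure reaches a reaction energy that comes to -48.8 kcal/mol between the minima at the two ends of the path, in electronic energy at ωB97M-V/def2-TZVP//B3LYP-D3(BJ)/def2-SVP in the gas phase.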